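`N[C:5](N)=[CH:3][CH:6]=[CH2:2]`

The bonds to make and break run among C5, C3, C6 and C2 in this drawing: `N[C:5](N)=[CH:3][CH:6]=[CH2:2]>>N[C:5]1(N)[CH2:2][CH:6]=[CH:3]1`. This step is classed by the bonds that change in it: a carbon-carbon bond forms, a carbon-carbon single bond becomes a double bond and two carbon-carbon double bonds become single bonds; the other members are steps that start from one molecule, taken from a public data set and computed anew, that share this pattern. For the class it counts which bonds change and which of them share an atom, nothing else in the molecule; no member has more than 10 non-hydrogen atoms.

The starting material is an open-chain diene, a run of four carbons in the order C5, C3, C6, C2, with a double bond at each end of the run and a single bond in the middle. C5 is the substituted end: it carries two amino groups and no hydrogen. C2 is the other end, a methylene group. C3 and C6, the two inner carbons, bear one hydrogen each. The new bond, C5-C2, joins the two ends of the run, the carbon with the amino groups to the methylene end. C5-C3 drops to a single bond and C6-C2 drops to a single bond. C3-C6 rises to a double bond. At the saddle point the reacting atoms form a ring of four atoms. The product is a cyclobutene, a four-membered carbon ring whose one double bond lies at C3-C6. In it C5 is a ring carbon with single bonds to C2 and C3 and its two amino groups, C2 is a ring methylene, and C3 and C6 are the ring's alkene carbons.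

Counted from the minimum at the reactant end of the path: electronic energies, gas phase, geometries from B3LYP-D3(BJ)/def2-SVP throughout. This step's barrier is 49.2 kcal/mol at M06-2X/def2-TZVP and 47.7 kcal/mol at ωB97M-V/def2-TZVP: it moves by -1.5 kcal/mol. Over 388 steps of the class, computed alike, that change has a median of -1.5 kcal/mol; its middle eight tenths run from -1.9 kcal/mol to -1.1 kcal/mol: this step lies inside that span. Take the barrier at M06-2X/def2-TZVP of a next step computed alike and add the median of its class; the barrier at ωB97M-V/def2-TZVP should lie within 0.4 kcal/mol of that: the sum lay that near in eight of ten or more of the steps counted. On this step itself the barrier at M06-2X/def2-TZVP lies 1.5 kcal/mol from the one at ωB97M-V/def2-TZVP; the median added brings it to 47.7 kcal/mol, 0.0 kcal/mol away: within the allowance. This step is one of the 388 steps counted.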